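Let us begin with the frontier orbitals, and for that you need the two molecules named: partner A is `[BH3-:9][NH2+:4]c1cccc(F)c1`, which bears N4, H4, H9 and B9, and partner B is `[O:3]=[C:7]1CCC1`, which bears O3 and C7. For partner A the calculation places the HOMO of partner A at -7.2 eV at B3LYP-D3(BJ)/def2-SVP and the LUMO of partner A at -1.1 eV at B3LYP-D3(BJ)/def2-SVP. Partner B has the HOMO of partner B at -6.8 eV at B3LYP-D3(BJ)/def2-SVP and the LUMO of partner B at -0.8 eV at B3LYP-D3(BJ)/def2-SVP. Which filled orbital lies nearer to which empty one? Here the gap from the HOMO of partner A to the LUMO of partner B at B3LYP-D3(BJ)/def2-SVP, 6.5 eV, is larger than the gap from the HOMO of partner B to the LUMO of partner A at B3LYP-D3(BJ)/def2-SVP, 5.7 eV.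

Keep that in mind and read the whole step as drawn: `Fc1cccc([NH2+:4][BH3-:9])c1.C1C[C:7](=[O:3])C1>>Fc1cccc([NH:4][BH2:9])c1.C1C[CH:7]([OH:3])C1`. As drawn, from left to right, this step is a transfer of two hydrogens from an amine borane to a carbonyl group.

What do the structures tell you? In partner A, N4 carries the benzene ring with its fluorine, the boron B9, H4 and one further hydrogen, and it bears a formal plus charge. B9 bears a formal minus charge and carries H9 and two further hydrogens. Partner B is a four-membered carbon ring with one carbonyl group. Now the bonds: H4-N4 breaks, B9-H9 breaks, H4-O3 forms and H9-C7 forms. C7-O3 drops to a single bond. You can see that one hydrogen must reach oxygen and the other must reach carbon. Do they get there in one event, or is there an intermediate on the way?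

The path runs in one stage, and the optimised saddle point has a single imaginary frequency of 662i cm-1. You start from H4-N4 measuring 1.03 Å at the reactant end of the path and B9-H9 measuring 1.22 Å. The saddle point shows lengths of 1.37 Å for H4-O3 and 1.38 Å for H9-C7 and 1.15 Å for H4-N4 and 1.35 Å for B9-H9 at the transition state. You finish with H4-O3 measuring 0.97 Å at the product end of the path and H9-C7 measuring 1.10 Å.

How far has each bond come? For this question, note that the charges are IAO charges and the bond orders are of Wiberg's kind, in the IAO basis, at B3LYP-D3(BJ)/def2-SVP. Take the hydrogen bound for oxygen: H4-O3 stands at 30% of its change in bond order at the transition state, and H4-N4 stands at 29% of its change in bond order. H4-O3 and H4-N4 are about equally far along at the transition state, and along the path H4-O3 and H4-N4 change together. Now take the hydrogen bound for carbon: H9-C7 stands at 43% of its change in bond order at the transition state, and B9-H9 stands at 46% of its change in bond order. B9-H9 and H9-C7 are about equally far along at the transition state. And the two breaking bonds? Here at the transition state, B9-H9 is further along than H4-N4. Where, then, does the saddle point lie between the two ends? The four forming and breaking bonds have made 37% of their change in bond order on average at the transition state, and the saddle point is early.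

Which partner gives electrons on the way up? Look at the carbonyl group of partner B, where you find a charge of -0.42 e on O3 at the reactant end of the path and a charge of -0.53 e on O3 at the transition state. Its carbon shows a charge of 0.42 e on C7 at the reactant end of the path and a charge of 0.31 e on C7 at the transition state. On partner A, a charge of -0.34 e on B9 at the reactant end of the path stands beside a charge of -0.17 e on B9 at the transition state.

How high is the pass? Before you answer, take the convention: energies are given in electronic energy with zero-point energy at ωB97M-V/def2-TZVP//B3LYP-D3(BJ)/def2-SVP in the gas phase and a barrier is counted from the separated molecules, unless something else is named. The calculation gives the step a barrier that comes to 5.9 kcal/mol above the separated molecules, in electronic energy with zero-point energy at ωB97M-V/def2-TZVP//B3LYP-D3(BJ)/def2-SVP in the gas phase. And where does the step end? On the other side stands a reaction energy that comes to -19.9 kcal/mol between the separate, relaxed molecules of the two sides, in electronic energy with zero-point energy at ωB97M-V/def2-TZVP//B3LYP-D3(BJ)/def2-SVP in the gas phase.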